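Exam question: how high is the barrier of the step `C[BH-:6](C)[N+:4](C(F)F)=[C:9](C)C>>C[B:6](C)[N:4](C(F)F)[CH:9](C)C`, and which numbers can the word barrier stand for?

In the reactant, B6 carries two methyl groups and H6 and is bonded to N4, with a formal negative charge on B6. N4 carries a difluoromethyl group and a formal positive charge, and it is double-bonded to C9, which carries two methyl groups. In the product, B6 holds its two methyl groups and N4, while C9 holds its two methyl groups, N4 and the former H6, and the formal charges are gone. Three drawn changes can be read off: B6-H6 breaks, H6-C9 forms, and C9-N4 drops to a single bond.

The step drawn here, read from left to right, is a hydride shift from boron to carbon in the Lewis adduct of a borane and an imine. The step starts from the Lewis adduct of the borane and the imine, and the B-N bond stays; the saddle point and the path are computed here for that adduct alone, in the gas phase.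

Two questions are open. How high does the saddle point lie above the adduct? And how far does that figure move when the kind of energy, the level or the medium is changed?

For the answer, energies are given in electronic energy at ωB97M-V/def2-TZVP//B3LYP-D3(BJ)/def2-SVP in the gas phase and a barrier is counted from the reactant at its lowest located minimum, unless something else is named. On this footing, the calculation places the saddle point at a barrier that comes to 21.4 kcal/mol above the reactant at its lowest located minimum, in electronic energy at ωB97M-V/def2-TZVP//B3LYP-D3(BJ)/def2-SVP in the gas phase.

Now the kind of energy. Zero-point energy comes in next: the step has a barrier that comes to 20.2 kcal/mol above the reactant at its lowest located minimum, in electronic energy with zero-point energy at ωB97M-V/def2-TZVP//B3LYP-D3(BJ)/def2-SVP in the gas phase. Enthalpy is the following kind: here the step has a barrier that comes to 19.7 kcal/mol above the reactant at its lowest located minimum, in enthalpy at ωB97M-V/def2-TZVP//B3LYP-D3(BJ)/def2-SVP in the gas phase. Free energy comes after that: the step has a barrier that comes to 21.6 kcal/mol above the reactant at its lowest located minimum, in free energy (harmonic, 1 atm) at ωB97M-V/def2-TZVP//B3LYP-D3(BJ)/def2-SVP in the gas phase.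

The treatment of low modes after Grimme gives each vibration an entropy between that of a harmonic oscillator and that of a free rotor, the closer to the rotor the softer the vibration, and it leaves zero-point energy and enthalpy harmonic. With this treatment the step has a barrier that comes to 20.9 kcal/mol above the reactant at its lowest located minimum, in free energy (low modes after Grimme, 1 atm) at ωB97M-V/def2-TZVP//B3LYP-D3(BJ)/def2-SVP in the gas phase.

The standard state is the remaining change. The harmonic treatment then gives a barrier that comes to 21.6 kcal/mol above the reactant at its lowest located minimum, in free energy (harmonic, 1 M) at ωB97M-V/def2-TZVP//B3LYP-D3(BJ)/def2-SVP in the gas phase.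

What happens when the geometries stay and the level of theory changes? Across the levels, the barrier in electronic energy above the reactant at its lowest located minimum in the gas phase, always with the saddle point and the minima on both sides as optimised at B3LYP-D3(BJ)/def2-SVP, comes to 20.7 kcal/mol at B3LYP-D3(BJ)/def2-SVP, 21.5 kcal/mol at B3LYP-D3(BJ)/6-31G(d), 22.8 kcal/mol at M06-2X/6-31G(d), 21.1 kcal/mol at ωB97X-D/def2-SVP and 21.4 kcal/mol at ωB97M-V/def2-TZVP. Taking one of them against the level of the geometry, in electronic energy in the gas phase, the change from B3LYP-D3(BJ)/def2-SVP to M06-2X/6-31G(d)//B3LYP-D3(BJ)/def2-SVP raises the barrier, counted from the reactant at its lowest located minimum, by 2.1 kcal/mol.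

The medium comes last, with two solvents. For the first solvent, going from the gas phase to the SMD (solvation model based on density) continuum model of acetonitrile at B3LYP-D3(BJ)/def2-SVP, in electronic energy, raises the barrier, counted from the reactant at its lowest located minimum, by 2.2 kcal/mol. For the second solvent, going from the gas phase to the SMD (solvation model based on density) continuum model of toluene at B3LYP-D3(BJ)/def2-SVP, in electronic energy, raises the barrier, counted from the reactant at its lowest located minimum, by 1.5 kcal/mol.

Where does the step lead? The step closes with a reaction energy that comes to -36.4 kcal/mol between the minima at the two ends of the path, in electronic energy at ωB97M-V/def2-TZVP//B3LYP-D3(BJ)/def2-SVP in the gas phase. The path also shows a reaction energy that comes to -36.3 kcal/mol between the minima at the two ends of the path, in electronic energy at B3LYP-D3(BJ)/def2-SVP in the gas phase.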